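`CCC(=O)[C@H:8]1[CH2:2][C:5](C(F)(F)F)=[N:4]1>>CCC(=O)/[CH:8]=[N:4]/[C:5](C(F)(F)F)=[CH2:2]`

`N#Cc1ccc([C@H:8]2[CH2:2][C:5](C(F)(F)F)=[N:4]2)cc1>>N#Cc1ccc(/[CH:8]=[N:4]/[C:5](C(F)(F)F)=[CH2:2])cc1`

One class holds both reactions shown: taken from left to right as drawn, either one is a four-electron ring opening of a 1-azetine.

Both the propanoyl member and the 4-cyanophenyl member have the same kind of ring on the left-hand side: four atoms, three carbons and one nitrogen, with a carbon-nitrogen double bond inside it. Round that ring, C8 is bonded to the methylene carbon C2, C2 to C5, C5 to N4 by the double bond, and N4 back to C8. C5 carries a trifluoromethyl group, and C8 carries one hydrogen and the group that differs. On the right-hand side the ring is gone, and each member is an open chain with the atoms in the order C8, N4, C5, C2. C2-C8 breaks. N4-C8 rises to a double bond, and C2-C5 rises to a double bond, which leaves a methylene end at C2. C5-N4 drops to a single bond, and that single bond now joins the two double bonds.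

The changed group is the one on C8. In the propanoyl member it is a propanoyl group, joined to C8 through its carbonyl carbon. In the 4-cyanophenyl member it is a benzene ring, joined to C8 through a ring carbon, with a cyano group at the position opposite C8. On the left-hand side this group sits directly on C8, an atom of the bond C2-C8 that is gone on the right-hand side. On the right-hand side it sits on the same atom, the carbon end of the double bond N4-C8.

Neither the kind of energy nor the medium changes: each number is an electronic reaction energy in the gas phase; structures are not part of the comparison: reactants and products are those optimised at B3LYP-D3(BJ)/def2-SVP for both levels; one definition serves both members: right-hand side less left-hand side, taken between the reactant and the product, each at its lowest located minimum; a difference of 1.0 kcal/mol or less is too close to call; above that, the lower reaction energy is the more negative or less positive one.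

The propanoyl member has a reaction energy of -9.9 kcal/mol at B3LYP/def2-SVP, the 4-cyanophenyl member one of -14.7 kcal/mol, so that the 4-cyanophenyl member lies 4.8 kcal/mol lower.

The propanoyl member's reaction energy at B3LYP-D3(BJ)/def2-SVP amounts to -10.0 kcal/mol, the 4-cyanophenyl member's to -14.6 kcal/mol; the difference comes to 4.6 kcal/mol, and the lower value belongs to the 4-cyanophenyl member.

Subtracting the propanoyl member's reaction energy from the 4-cyanophenyl member's gives the energy of a formal exchange: the 4-cyanophenyl member's reaction forwards, the propanoyl member's backwards.

As the level changes, the propanoyl member's reaction energy shifts by -0.1 kcal/mol, the 4-cyanophenyl member's by +0.1 kcal/mol; with its sign, the difference is -4.8 kcal/mol before and -4.6 kcal/mol after the change, 0.2 kcal/mol apart.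

For 399 pairs from 336 reactions of the class, this change of level shifts a reaction energy by 1.0 kcal/mol and the difference within a pair by 0.3 kcal/mol, median sizes; in eight pairs out of ten the difference changes by at most 0.7 kcal/mol; a lower member can be named at B3LYP/def2-SVP in 312 pairs: at B3LYP-D3(BJ)/def2-SVP the same member is lower in 297, the other in 1, and the call is too close in 14; this pair was itself counted.

On a further pair from this class, the difference at B3LYP-D3(BJ)/def2-SVP can be put equal to the one at B3LYP/def2-SVP, a rule that is off by 0.7 kcal/mol or less eight times out of ten; the lower member stays the lower in 297 of 312 pairs that can be ranked; single reaction energies are shifted at least twice as much, 1.0 kcal/mol against 0.3 kcal/mol in the median; the accuracy of either level is not what these counts test.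

In this pair the difference changes by 0.2 kcal/mol, within the rule's 0.7 kcal/mol; and the 4-cyanophenyl member keeps the lower reaction energy from B3LYP/def2-SVP to B3LYP-D3(BJ)/def2-SVP.

How often such an estimate holds was counted on some computed cases of the class; for further cases it may hold less often.

With the geometries unchanged, a better level, ωB97M-V/def2-TZVP, gives reaction energies of -4.0 kcal/mol for the propanoyl member and -7.6 kcal/mol for the 4-cyanophenyl member.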